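In the reactant `[H]/N=[C:8]([C:7](N)=O)/[C:2](C)=[C:1](\C)N` the carboxamide carbon C7 hangs on C8, the carbon of the imine. C8 is joined to C2, which bears a methyl group, and C2 is doubly bonded to C1, which carries a methyl group and an amino group. The chain C8, C2, C1 is thus an imine carbon next to an alkene that has nitrogen on its outer end.

What has to happen to reach `C[C:2](=[C:8]=N)[C:1](C)(N)[C:7](N)=O`? The bond C7-C1 forms and the bond C7-C8 breaks, so the carboxamide group moves from one end of the three-carbon chain to the other. As drawn, C8-C2 rises to a double bond and C2-C1 drops to a single bond. C1 ends with four single bonds, and C8 ends doubly bonded on both sides, to C2 and to nitrogen. At the transition state the reacting atoms C7, C8, C2 and C1 make a ring of four atoms.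

How would one expect the shift to run, judging from the structures alone? The forecaster mistakenly reasoned that the amino group should make C1 the nucleophilic end of the chain, though the nucleophilic carbon of this enamine is C2. It reasoned that C7 should be the electrophilic site. On this footing the forecaster expected C1 to start bonding to C7 while C7 would still be attached to C8. The forecaster pictured an addition phase and then a fragmentation phase, two stages passed over one transition state. The forecaster thought that the product gives up conjugation for a cumulated unit, so the transition state should come late. The forecaster judged four-center shifts of this kind to be costly, and it expected the donor groups to take something off the price.

Before any number, two conventions. Throughout, energies are given in electronic energy at B3LYP-D3(BJ)/def2-SVP in the gas phase, unless something else is named, and a barrier is counted from the minimum at the reactant end of the path. Also, charges are IAO charges and bond orders are Wiberg bond orders in the IAO basis.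

Where does the top of the path lie, and where do the two bonds at C7 stand there? In the calculation, 38% into the stretch of the path in which the bonds change, the electronic energy at B3LYP-D3(BJ)/def2-SVP in the gas phase stands at 70.0 kcal/mol above the minimum at the reactant end of the path; C7-C1 is 2.19 Å long (bond order 0.30), C7-C8 is 1.99 Å long (0.42).

How high is that as a barrier? The path's own level yields a barrier in electronic energy above the minimum at the reactant end of the path at B3LYP-D3(BJ)/def2-SVP in the gas phase that comes to 70.0 kcal/mol. A single-point energy on the same geometry leads to a barrier in electronic energy above the minimum at the reactant end of the path at ωB97M-V/def2-TZVP//B3LYP-D3(BJ)/def2-SVP in the gas phase that comes to 74.3 kcal/mol. On the height, the blind forecast of 38.0 kcal/mol for the barrier in electronic energy above the minimum at the reactant end of the path at B3LYP-D3(BJ)/def2-SVP in the gas phase came out 32.0 kcal/mol too low.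

What of the place of the saddle point between the two ends? The blind forecast that the transition state would be late does not hold: judged by how far the bond changes have come, the transition state is central.

Next to look at is the far end of the stretch, where C7 has settled on its new partner. There, 99% into the stretch of the path in which the bonds change, the electronic energy at B3LYP-D3(BJ)/def2-SVP in the gas phase stands at 31.0 kcal/mol above the minimum at the reactant end of the path; C7-C1 is 1.71 Å long (bond order 0.82), C7-C8 is 2.51 Å long (0.02).

Does the passage between these points divide into phases? Regarding the shape of the path, the blind forecast that the path would run in two stages does not hold: along the path the bonds change in one stage.

That leaves the question of which bond at C7 moves ahead of the other. As to the sequence, the forecast that C7-C1 would change before C7-C8 along the path has the numbers leaning against it: the bond orders at the transition state put the breaking of C7-C8 ahead, though the lead is not wide enough on every measure for a firm call.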